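`CC(C)(C)[C:9](=[CH2:5])[CH2:6][N:3]=[N+:7]=[N-:4]`

C9 carries a tert-butyl group and stands between two methylene carbons: C5, joined to it by the double bond, and C6, joined to it by a single bond and bearing the azide group through N3. The azide chain runs N3, N7, N4, with the formal positive charge on N7 and the formal negative charge on the terminal N4. The tert-butyl group therefore stands next to both reacting carbons and on neither of them. The step is drawn as `CC(C)(C)[C:9](=[CH2:5])[CH2:6][N:3]=[N+:7]=[N-:4]>>CC(C)(C)[C:9]([CH2:5][N:4]=[N+:7]=[N-:3])=[CH2:6]`. The step drawn here, read from left to right, is a [3,3]-sigmatropic shift of an allylic azide (Winstein rearrangement). The molecules on the two sides of this step are the same, though atoms have changed places: the step is degenerate.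

Read across the arrow, N4-C5 forms and N3-C6 breaks. In the same step, C9-C5 drops to a single bond and C6-C9 rises to a double bond, and the formal negative charge now stands on N3.

Three questions are open. How high is the saddle point between these two structures? From which minimum is that height counted? And how far does the figure move when the energy is taken at another level on the same geometries?

The setting, unless another is named: electronic energy, ωB97M-V/def2-TZVP//B3LYP-D3(BJ)/def2-SVP, the gas phase, with a barrier measured from the reactant at its lowest located minimum. On that footing the step requires a barrier of 26.8 kcal/mol at ωB97M-V/def2-TZVP//B3LYP-D3(BJ)/def2-SVP in the gas phase, in electronic energy, above the reactant at its lowest located minimum. The path also has a minimum of its own at the reactant end, and this offers a second place to start the count. From there the calculation arrives at a barrier of 26.8 kcal/mol at ωB97M-V/def2-TZVP//B3LYP-D3(BJ)/def2-SVP in the gas phase, in electronic energy, above the minimum at the reactant end of the path.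

The structures can stay fixed while the energy is recomputed. On the geometries optimised at B3LYP-D3(BJ)/def2-SVP, the saddle point's and those of the minima on both sides, the barrier in electronic energy above the reactant at its lowest located minimum in the gas phase comes to 24.8 kcal/mol at B3LYP-D3(BJ)/def2-SVP, 27.0 kcal/mol at M06-2X/6-311+G(d,p), 26.6 kcal/mol at M06-2X/6-31G(d), 25.4 kcal/mol at PBE0-D3(BJ)/def2-TZVP and 26.8 kcal/mol at ωB97M-V/def2-TZVP. The level that optimised the structures serves as the reference for the shifts. Set against B3LYP-D3(BJ)/def2-SVP, M06-2X/6-311+G(d,p)//B3LYP-D3(BJ)/def2-SVP raises the barrier, counted from the reactant at its lowest located minimum, by 2.2 kcal/mol; both barriers are in electronic energy in the gas phase. Next, set against B3LYP-D3(BJ)/def2-SVP, M06-2X/6-31G(d)//B3LYP-D3(BJ)/def2-SVP raises the barrier, counted from the reactant at its lowest located minimum, by 1.8 kcal/mol; both barriers are in electronic energy in the gas phase. Finally, set against B3LYP-D3(BJ)/def2-SVP, PBE0-D3(BJ)/def2-TZVP//B3LYP-D3(BJ)/def2-SVP moves the barrier, counted from the reactant at its lowest located minimum, by 0.6 kcal/mol: the two values count as about the same; both barriers are in electronic energy in the gas phase.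

Where does the step lead in energy? The step shows a reaction energy of 0.0 kcal/mol at B3LYP-D3(BJ)/def2-SVP in the gas phase, in electronic energy, between the minima at the two ends of the path. It has a reaction energy of 0.0 kcal/mol at ωB97M-V/def2-TZVP//B3LYP-D3(BJ)/def2-SVP in the gas phase, in electronic energy, between the minima at the two ends of the path.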